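On seeing the structures, the forecaster pictured a conjugated diene and a chlorinated alkene held at the two ends of one tether. The step as drawn is `Cl[C:3](CCCC/[CH:7]=[CH:6]/[CH:2]=[CH2:4])=[CH2:8]>>Cl[C@@:3]12CCCC[C@@H:7]1[CH:6]=[CH:2][CH2:4][CH2:8]2`. As drawn, from left to right, this step is an intramolecular Diels-Alder reaction.

Two bonds form, C4-C8 and C7-C3. C2-C6 rises to a double bond, while C4-C2, C6-C7 and C8-C3 each drop to a single bond. The product holds two six-membered rings that share one carbon-carbon bond, and the chlorine stays on one of the two shared carbons. Read off the drawing, C4 and C8 are unsubstituted methylene ends. C3 bears the chlorine and one end of the four-carbon tether, and C7 bears the other end.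

The forecaster reasoned from this difference between the two new bonds. It reasoned that substitution at C7 and C3 and the pull of the tether should keep C7-C3 long at the transition state. It reasoned that C4-C8, joining the two unsubstituted ends, should be the advanced bond and considerably shorter. The forecaster judged the diene unactivated and the chlorine a weak activator of the alkene, and it expected no strong acceleration. The forecaster assumed that the closing tether ring would add to the barrier, which should then stand a bit above that of a simple intermolecular case. A transition state roughly midway along the path was expected, with the forming bonds still long and the diene already distorted.

The calculation locates a saddle point with a single imaginary frequency of 509i cm-1, and along the path the bonds change in one stage. Attention goes to the bond between the two methylene ends, and the optimised structure has C4-C8 at 2.09 Å at the transition state. The forecast of 2.12 Å for C4-C8 came out 0.03 Å too long, which counts as a hit. The bond on the tether side appears with C7-C3 at 2.45 Å. The forecast of 2.45 Å for C7-C3 came out exactly right, which counts as a hit. The finished bonds give the yardstick for both distances, with C4-C8 at 1.54 Å at the product end of the path and C7-C3 at 1.54 Å. The motion across the saddle point is shared out between the two bonds, and of the stretching of the two forming bonds in the imaginary mode, C4-C8 makes up 63%.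

Bond orders and charges enter next, and the charges are IAO charges and the bond orders are of Wiberg's kind, in the IAO basis, at B3LYP-D3(BJ)/def2-SVP. The saddle point has C4-C8 with a bond order of 0.45 at the transition state and C7-C3 with a bond order of 0.29. Among the bonds of the diene, the computed structure shows C2-C6 with a bond order of 1.37, C4-C2 with a bond order of 1.46 and C6-C7 with a bond order of 1.53. The alkene contributes C8-C3 with a bond order of 1.48. At the chlorine-bearing carbon the calculation has C3 with a charge of 0.02 e at the reactant end of the path, then C3 with a charge of -0.02 e at the transition state. Measured against the whole path, C4-C8 stands at 45% of its change in bond order, and C7-C3 stands at 29% of its change in bond order. On average the two forming bonds stand at 37% of their change in bond order. The blind forecast that the transition state would be central does not hold: this is an early transition state.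

Energies come next, and unless something else is named, barriers are counted from the minimum at the reactant end of the path and given in electronic energy, in the gas phase, at ωB97M-V/def2-TZVP//B3LYP-D3(BJ)/def2-SVP. Across the whole step the calculation places a -43.3 kcal/mol reaction energy at ωB97M-V/def2-TZVP//B3LYP-D3(BJ)/def2-SVP in the gas phase, in electronic energy, between the minima at the two ends of the path. A continuum treatment of the surroundings can be tried on the barrier, and going from the gas phase to the SMD (solvation model based on density) continuum model of acetonitrile at B3LYP-D3(BJ)/def2-SVP, in electronic energy, moves the barrier, counted from the reactant at its lowest located minimum, by 0.6 kcal/mol: the two values count as about the same. The same test with a second medium is recorded as well: going from the gas phase to the SMD (solvation model based on density) continuum model of toluene at B3LYP-D3(BJ)/def2-SVP, in electronic energy, moves the barrier, counted from the reactant at its lowest located minimum, by 0.3 kcal/mol: the two values count as about the same. Turning from the medium to the method, keeping the structures of the saddle point and of the minima on both sides as B3LYP-D3(BJ)/def2-SVP gave them, the barrier in electronic energy above the minimum at the reactant end of the path in the gas phase is 21.5 kcal/mol at B3LYP-D3(BJ)/def2-SVP, 23.8 kcal/mol at B3LYP-D3(BJ)/def2-TZVP, 23.4 kcal/mol at M06-2X/6-31G(d), 18.9 kcal/mol at PBE0-D3(BJ)/def2-SVP and 26.9 kcal/mol at ωB97M-V/def2-TZVP. The blind forecast of 28.0 kcal/mol for the barrier in electronic energy above the minimum at the reactant end of the path at ωB97M-V/def2-TZVP//B3LYP-D3(BJ)/def2-SVP in the gas phase came out 1.1 kcal/mol too high, which counts as a hit.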